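Bonds to make and break, read off `CC(=O)OC[C@H]1[C@H](C)[C@@H:2]2[CH:3]=[N:1][C@H:8]1[N:5]=[N:6]2>>CC(=O)OC[C@H]1[C@H](C)[CH:2]=[CH:3][N:1]=[CH:8]1.[N:6]#[N:5]`: C2-N6 and N5-C8 break, and no pair of atoms that stood apart on the left gets a new bond. As drawn, from left to right, this step is a retro-Diels-Alder loss of dinitrogen from the bridged adduct of an azine and an alkene or allene. The reactant is a bicycle with three two-atom bridges between two bridgehead carbons. Those bridgeheads are C2 and C8. One bridge is N5 and N6, doubly bonded to each other, with the two breaking bonds at its ends. The second bridge runs from C3 to N1, doubly bonded as drawn. The third is a pair of saturated ring carbons: the one next to C2 bears a methyl group, and the one next to C8 bears a methylene carrying the acetate ester. Two molecules stand on the right. One is dinitrogen, made of N5 and N6, and N6-N5 rises to a triple bond. The other is a single ring, six-membered with one nitrogen in it. In that ring C2-C3 rises to a double bond, C8-N1 rises to a double bond, and N1-C3 drops to a single bond. C2 and C8 are stereocentres in the reactant, each with one hydrogen; in the ring product neither is a stereocentre. The geometries, the harmonic frequencies and the energies all come from one level, B3LYP-D3(BJ)/def2-SVP in the gas phase; the class is one in which one molecule becomes two; the two reaction energies told here are taken between the separate, relaxed molecules of the two sides, as the product side's energy less the reactant side's; free energies are for ideal gases at 298.15 K, each species at 1 atm. A correction of -16.1 kcal/mol leads from this step's reaction energy of -28.1 kcal/mol in electronic energy to -44.2 kcal/mol in free energy. -13.6 kcal/mol is the entropy term by itself: splitting one molecule into two trades vibration for translation and rotation; the remaining -2.5 kcal/mol of the correction comes from zero-point energy and thermal enthalpy. Over all 8,144 computed steps in which one molecule becomes two, whatever their class, none larger than 24 non-hydrogen atoms, around a median of -15.1 kcal/mol, four in five of the corrections lie from -17.1 kcal/mol to -13.3 kcal/mol; without a class to go by, the estimate is the electronic reaction energy less 15.1 kcal/mol, give or take 2.0 kcal/mol. That margin comes from the steps counted, most of which lose a small molecule, and does not hold for every class: many steps that split a molecule take off about 18 kcal/mol. Set apart as this class, 538 counted steps show a median correction of -15.3 kcal/mol, with -15.8 kcal/mol to -14.9 kcal/mol for four in five; this step lies under that range. To estimate the reaction energy in free energy of a further step of this class, take 15.3 kcal/mol off its electronic reaction energy and allow 0.5 kcal/mol, as far as that range reaches from the median; such a margin covers the correction alone and says nothing of how accurate either reaction energy is. This step by the coarser rule: -43.2 kcal/mol, against -44.2 kcal/mol from the calculation, a gap of 1.0 kcal/mol, inside that rule's margin of 2.0 kcal/mol. The class's rule yields -28.1 kcal/mol less 15.3 kcal/mol, that is -43.4 kcal/mol, and leaves 0.8 kcal/mol to the computed -44.2 kcal/mol: outside the class's margin of 0.5 kcal/mol; of the two the class's rule lands nearer.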